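What would you think on seeing `C[C:8](=[CH:9]/N)/[C:6](N)=[CH:7]/O` turn into `C[C:8]1=[C:6](N)[CH:7](O)[CH:9]1N`? The forecaster thought of a thermal ring closure of a four-carbon chain. Read the chain with me: C9, C8, C6, C7. The two ends, C9 and C7, are joined in the product, so a four-membered ring closes. C7-C9 is the new bond. C6-C7 drops to a single bond, C8-C9 drops to a single bond, and C6-C8 rises to a double bond. No other bond between heavy atoms changes in the drawing.

Where would the cost lie? The forecaster reasoned that the ends would have to twist toward each other. It reasoned that the chain would give up its conjugation while the new bond was only partly made. For the unsubstituted chain it expected a high barrier.

Now look at the groups. C9 bears an amino group, C7 a hydroxy group, C6 a second amino group, and C8 a methyl group. The forecaster argued that the groups on the two ends would stabilize the partly polarized saddle point. It thought that the amino group on C6 would feed electron density into the developing ring double bond. It held that the starting chain should already be polarized, so that twisting it would cost less than in a pure hydrocarbon. The barrier was therefore expected to lie clearly below that of the unsubstituted case.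

And the geometry? The forecaster expected the new bond at the saddle point to have the length typical of such four-electron closures through a twisted arrangement. The forecaster judged that the closure should cost energy overall, and it guessed a central transition state.

Now to the calculation itself. How does the path run? Here the path runs in one stage, and the saddle point has a single imaginary frequency of 463i cm-1. Its reacting atoms form a ring of four. For the distance between the two ends, the calculation gives C7-C9 at 2.22 Å at the transition state, and then C7-C9 at 1.59 Å at the product end of the path.

How far have the bonds come along at that point? A word on conventions: bond orders are Wiberg bond orders in the IAO basis and charges are IAO charges, at B3LYP-D3(BJ)/def2-SVP. The calculation gives a bond order of 0.46 for C7-C9 at the transition state, and C7-C9 has made 49% of its change in bond order. Along the chain it gives a bond order of 1.26 for C6-C7, a bond order of 1.43 for C6-C8 and a bond order of 1.27 for C8-C9.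

Do the two ends carry charge? At the start the calculation gives a charge of -0.07 e on C7 at the reactant end of the path and a charge of -0.03 e on C9. At the saddle point it gives a charge of -0.03 e on C7 at the transition state and a charge of -0.03 e on C9.

Now you need energies. One more convention: energies are given in electronic energy at ωB97M-V/def2-TZVP//B3LYP-D3(BJ)/def2-SVP in the gas phase, unless something else is named, and a barrier is counted from the minimum at the reactant end of the path. How high is the climb? The calculation gives a 41.0 kcal/mol barrier in electronic energy above the minimum at the reactant end of the path at ωB97M-V/def2-TZVP//B3LYP-D3(BJ)/def2-SVP in the gas phase. For the balance across the whole step, it gives a reaction energy of 4.9 kcal/mol in electronic energy between the minima at the two ends of the path at ωB97M-V/def2-TZVP//B3LYP-D3(BJ)/def2-SVP in the gas phase.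

That leaves the guesses, one at a time. On the new bond: the blind forecast of 2.15 Å for C7-C9 at the transition state came out 0.07 Å too short, which counts as a hit. On the place of the saddle point along the path: the blind forecast that the transition state would be central holds: the transition state is central. On the height: the blind forecast of 36.0 kcal/mol for the barrier in electronic energy above the minimum at the reactant end of the path at ωB97M-V/def2-TZVP//B3LYP-D3(BJ)/def2-SVP in the gas phase came out 5.0 kcal/mol too low.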